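Start with the bonds. In `Oc1c[cH:2][nH:7]n1` the hydrogen H2 sits on the ring carbon C2, and C2 is joined directly to the ring nitrogen N7, which already carries a hydrogen of its own. To reach `OC1=N[NH2+:7][C-:2]=C1`, C2-H2 breaks and N7-H2 forms. What does that leave? A nitrogen with two hydrogens and a formal positive charge, and next to it a carbon with no hydrogen and a formal negative charge. The five-membered ring, the hydroxyl group and the second nitrogen keep their places in the drawing.

How does H2 travel? It moves from one atom to that atom's direct neighbour, so at the saddle point the reacting atoms C2, H2 and N7 form a ring of three atoms.

Now you need an energy, and an energy always belongs to some level. The convention for today: barriers are counted from the minimum at the reactant end of the path; unless something else is named they are given in electronic energy, in the gas phase, at B3LYP-D3(BJ)/def2-SVP. The saddle point and the minima on both sides of it were optimised there, and every other level is a single point on those structures. Two questions are open. How high is the climb at each level? And how much does the number move when you change the level?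

Take the barriers one level after another. At the level of the geometries the calculation gives an 87.3 kcal/mol barrier in electronic energy above the minimum at the reactant end of the path at B3LYP-D3(BJ)/def2-SVP in the gas phase. Leave the dispersion correction off and you get an 87.6 kcal/mol barrier in electronic energy above the minimum at the reactant end of the path at B3LYP/def2-SVP//B3LYP-D3(BJ)/def2-SVP in the gas phase. Next in the row, the calculation gives an 85.5 kcal/mol barrier in electronic energy above the minimum at the reactant end of the path at M06-2X/def2-TZVP//B3LYP-D3(BJ)/def2-SVP in the gas phase. The fourth level yields an 84.2 kcal/mol barrier in electronic energy above the minimum at the reactant end of the path at ωB97M-V/def2-TZVP//B3LYP-D3(BJ)/def2-SVP in the gas phase.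

What about the reaction energy? The calculation gives a reaction energy of 69.6 kcal/mol in electronic energy between the minima at the two ends of the path at B3LYP-D3(BJ)/def2-SVP in the gas phase. Then comes a reaction energy of 70.0 kcal/mol in electronic energy between the minima at the two ends of the path at B3LYP/def2-SVP//B3LYP-D3(BJ)/def2-SVP in the gas phase. The third level gives a reaction energy of 66.2 kcal/mol in electronic energy between the minima at the two ends of the path at M06-2X/def2-TZVP//B3LYP-D3(BJ)/def2-SVP in the gas phase, and the fourth gives a reaction energy of 64.1 kcal/mol in electronic energy between the minima at the two ends of the path at ωB97M-V/def2-TZVP//B3LYP-D3(BJ)/def2-SVP in the gas phase.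

Now the shifts of the barrier, in the same order of levels. According to the calculation, going from B3LYP-D3(BJ)/def2-SVP to B3LYP/def2-SVP//B3LYP-D3(BJ)/def2-SVP, in electronic energy in the gas phase, moves the barrier, counted from the minimum at the reactant end of the path, by 0.3 kcal/mol, which counts as about the same. For the next level, going from B3LYP-D3(BJ)/def2-SVP to M06-2X/def2-TZVP//B3LYP-D3(BJ)/def2-SVP, in electronic energy in the gas phase, lowers the barrier, counted from the minimum at the reactant end of the path, by 1.8 kcal/mol. And for the fourth, going from B3LYP-D3(BJ)/def2-SVP to ωB97M-V/def2-TZVP//B3LYP-D3(BJ)/def2-SVP, in electronic energy in the gas phase, lowers the barrier, counted from the minimum at the reactant end of the path, by 3.1 kcal/mol.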